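The bonds to be made and broken are named by the atom labels of the drawn reaction, `[F:7][C:9][F:3].COC(OC)[C:1]#[C:6]c1ccccc1>>COC(OC)[C:1]1=[C:6](c2ccccc2)[C@@:9]1([F:7])[F:3]`. As drawn, from left to right, this step is an addition of a singlet carbene to an alkyne (a cyclopropene forms). On the product side two bonds are new, C9-C1 and C9-C6, and both end at the carbene carbon. The drawing has no bond that is gone: C1-C6 stands on both sides, drawn triple on the left and double on the right. The carbene `[F:7][C:9][F:3]` is a neutral molecule of three atoms, in which C9 is bonded to F7 and F3 and to nothing else. On the left C9 has two neighbours; on the right it has four, the two fluorine atoms and the carbons C1 and C6, all joined to it by single bonds. The alkyne `COC([C:1]#[C:6]c1ccccc1)OC` has eleven carbon atoms. Its triple bond carries different groups at its two ends. C6 bears a phenyl ring, and C1 bears a carbon that holds one hydrogen and two methoxy groups. That carbon is bonded to C1 and is no reacting atom. C1 and C6 each have two neighbours on the left and three on the right. The product `COC(OC)[C:1]1=[C:6](c2ccccc2)[C:9]1([F:7])[F:3]` is one molecule of twelve carbon atoms, which holds every atom of both reactants. Its new ring has three atoms, all of them carbon, and carries no hydrogen. Within this ring C1 and C6 are the doubly bonded pair, and C9 is the saturated member bearing the two fluorine atoms. One set of geometries, optimised at B3LYP-D3(BJ)/def2-SVP, serves both levels; all energies are electronic energies in the gas phase; reaction energies are differences between the separate, relaxed molecules of the two sides. The reaction energy of this step is -61.5 kcal/mol at B3LYP-D3(BJ)/def2-SVP, -53.0 kcal/mol at B3LYP-D3(BJ)/def2-TZVP; that is a shift of +8.5 kcal/mol. Among the 239 steps counted for this class, the median shift is +8.1 kcal/mol and eight of ten fall between +6.8 kcal/mol and +9.2 kcal/mol; this step, one of those counted, lies inside that span. On a further step of the class, add 8.1 kcal/mol to the value at B3LYP-D3(BJ)/def2-SVP, and the result estimates that step's reaction energy at B3LYP-D3(BJ)/def2-TZVP, give or take 1.3 kcal/mol, that span's farthest reach from its median; the margin tells how well the one level can stand in for the other in this class, not how accurate either is. Applied to this step, the rule turns -61.5 kcal/mol into -53.4 kcal/mol (plus 8.1 kcal/mol); at B3LYP-D3(BJ)/def2-TZVP the calculation gives -53.0 kcal/mol, 0.4 kcal/mol away, inside the margin.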